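`C[Se:3]c1ccoc1.C[C:6](=[O:8])[O:5][OH:1]`

When O1 passes to selenium, does H1 move with it, or does the peroxide bond give way while the hydrogen stays on O1? The step as drawn is `C[Se:3]c1ccoc1.C[C:6](=[O:8])[O:5][OH:1]>>C[Se@:3](c1ccoc1)=[O:1].C[C:6]([OH:8])=[O:5]`. The step drawn here, read from left to right, is an oxidation of a selenide to the selenoxide by a peracid. Partner A is `C[Se:3]c1ccoc1`, which bears Se3, and partner B is `C[C:6](=[O:8])[O:5][OH:1]`, which bears O1, H1, O5, C6 and O8. Partner A holds a five-membered ring with one oxygen in it. Se3 carries that ring and a methyl group. In partner B, O1 bears H1 and is joined to O5; O5 is bonded to C6, which also bears the carbonyl oxygen O8 and a methyl group.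

Comparing the two sides, two bonds form, Se3-O1 and H1-O8, and two break, O1-H1 and O1-O5. As drawn, C6-O8 drops to a single bond and O5-C6 rises to a double bond. What has to be known is where each forming and breaking bond stands at the saddle point.

The optimised saddle point has a single imaginary frequency of 271i cm-1, and its geometry shows Se3-O1 at 2.27 Å and H1-O8 at 1.70 Å and O1-H1 at 1.00 Å and O1-O5 at 1.80 Å at the transition state. The two breaking bonds begin with O1-H1 measuring 0.99 Å at the reactant end of the path and O1-O5 measuring 1.43 Å. Which bonds stretch in the imaginary mode? Of the stretching of the four forming and breaking bonds in the imaginary mode, O1-O5 makes up 50%, and of the stretching of the four forming and breaking bonds in the imaginary mode, Se3-O1 makes up 47%. For the bond to hydrogen, of the stretching of the four forming and breaking bonds in the imaginary mode, O1-H1 makes up 0%.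

For the next question, charges are IAO charges and bond orders are Wiberg bond orders in the IAO basis, at B3LYP-D3(BJ)/def2-SVP. How far has each bond come? Se3-O1 has covered 36% of the way to its product bond order at the transition state, and O1-O5 has covered 45% of the way to its product bond order. On the hydrogen's side, O1-H1 has covered 5% of the way to its product bond order, and H1-O8 has covered 12% of the way to its product bond order. Which bond moves ahead of which? Along the path O1-O5 changes before O1-H1, and along the path O1-H1 lags behind Se3-O1. Along the path H1-O8 and O1-H1 change together. Along the path the bonds change in one stage. Where between the two ends does the saddle point lie? The four forming and breaking bonds have made 25% of their change in bond order on average at the transition state, and the transition state is early.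

Which partner gives electrons to the other? Partner A has given up 0.41 e of charge at the transition state. Of the two orbital pairings, the gap from the HOMO of partner A to the LUMO of partner B at B3LYP-D3(BJ)/def2-SVP, 5.5 eV, is smaller than the gap from the HOMO of partner B to the LUMO of partner A at B3LYP-D3(BJ)/def2-SVP, 7.6 eV.

How high is the climb, and does the answer hang on the functional? For the energies, unless something else is named, barriers are counted from the complex of the two partners and given in electronic energy with zero-point energy, in the gas phase, at ωB97M-V/def2-TZVP//B3LYP-D3(BJ)/def2-SVP. With the saddle point and the minima on both sides kept as optimised at B3LYP-D3(BJ)/def2-SVP, the barrier in electronic energy with zero-point energy above the complex of the two partners in the gas phase comes to 9.9 kcal/mol at B3LYP-D3(BJ)/def2-SVP, 8.8 kcal/mol at B3LYP-D3(BJ)/6-31G(d), 11.1 kcal/mol at PBE0-D3(BJ)/def2-TZVP, 19.1 kcal/mol at ωB97X-D/def2-SVP and 18.5 kcal/mol at ωB97M-V/def2-TZVP. Where does the step end? The calculation closes it with a -39.5 kcal/mol reaction energy in electronic energy with zero-point energy between the minima at the two ends of the path at ωB97M-V/def2-TZVP//B3LYP-D3(BJ)/def2-SVP in the gas phase.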